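On the left of `CS[C:7](=[S:3])[O:1][c:4]1ccccc1C(C)C>>CS[C:7]([S:3][c:4]1ccccc1C(C)C)=[O:1]`, the carbon C7 carries three groups: a methylsulfanyl group, a sulfur S3 held by a double bond, and an oxygen O1 held by a single bond. S3 is bonded to C7 alone. O1 has two neighbours, C7 and the ring carbon C4, and this link joins the dithiocarbonate ester to a six-membered benzene ring. C4 bears no hydrogen. One of the two ring carbons next to C4 carries an isopropyl group, and the other carries a hydrogen. The molecule is neutral, with no formal charges in the drawing. The step drawn here, read from left to right, is a 1,3 shift of an aryl group from oxygen to sulfur in O-aryl thiono compounds. The aryl group is attached through C4, so C4 is the atom that changes partner: C4-O1 breaks and C4-S3 forms, a new bond between the ring and sulfur. At C7, O1-C7 rises to a double bond and C7-S3 drops to a single bond. The product `CS[C:7](=[O:1])[S:3][c:4]1ccccc1C(C)C` is new in two places: a carbonyl group, with O1 now bonded to C7 alone, and a sulfur bridge, with S3 now bearing both C7 and C4. Measured from the reactant at its lowest located minimum, the two barriers share one level, B3LYP-D3(BJ)/def2-SVP, which also gave geometries and harmonic frequencies; the gas counts as ideal, 1 atm, 298.15 K; in this class one molecule passes through the saddle point. Zero-point energy, thermal enthalpy and entropy all change on the way up; the first two changes, and minus the temperature times the third, make the electronic barrier a free energy of activation. A correction of -1.5 kcal/mol leads from this step's barrier of 39.9 kcal/mol in electronic energy to 38.4 kcal/mol in free energy. Over 253 counted steps of the class: a median correction of -1.1 kcal/mol, -1.8 kcal/mol to -0.4 kcal/mol for four in five; this step's correction lies inside that range. To estimate a further step of this class, take 1.1 kcal/mol off its electronic barrier and expect to be within 0.7 kcal/mol, as for at least four in five counted steps. Here: 38.8 kcal/mol with the median correction, 38.4 kcal/mol by the calculation: 0.4 kcal/mol apart, inside the margin.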